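How does this sulfine join this alkene, bond by bond?

Let us begin at the reactant end, with the two molecules as they are drawn, and read the whole step from there: `CC(C)/[CH:6]=[S+:4]/[O-:3].O=C(C(F)(F)F)[CH:8]=[CH2:5]>>CC(C)[C@@H:6]1[S:4][O:3][C@@H:8](C(=O)C(F)(F)F)[CH2:5]1`. The step drawn here, read from left to right, is a 1,3-dipolar cycloaddition of a sulfine (a thiocarbonyl oxide) to an alkene.

Take the left-hand molecule. C6 carries an isopropyl group and one hydrogen, and it is doubly bonded to S4. S4 is drawn with a plus sign and holds O3, which is drawn with a minus sign. So C6, S4 and O3 form a chain, with C6 and O3 at its two ends. Now the alkene. C5 is a methylene end, doubly bonded to C8, and C8 bears the trifluoroacetyl group. On the right of the arrow the chain and the alkene have joined into a ring of five atoms: C6, S4, O3, C8 and C5. Two bonds form, C6-C5 and O3-C8. In the ring, C6-S4 and C5-C8 are drawn as single bonds, and the plus and minus signs are gone. The trifluoroacetyl group stays on C8 and the isopropyl group stays on C6. The transition state on this path is exo, with the carbonyl of the trifluoroacetyl group s-cis to the reacting C5-C8 double bond.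

Two things stay open, and we shall ask each of them as we walk along the path. We need two conventions for the numbers. The level is B3LYP-D3(BJ)/def2-SVP in the gas phase and the energies are given in electronic energy, unless something else is named; a barrier is counted from the complex of the two partners. Charges are IAO charges and bond orders are Wiberg bond orders in the IAO basis.

Look at the two pairs of atoms that must meet, C6 with C5 and O3 with C8. 3% into the stretch of the path in which the bonds change, the electronic energy at B3LYP-D3(BJ)/def2-SVP in the gas phase stands at 5.4 kcal/mol above the complex of the two partners; C6-C5 is 2.62 Å long (bond order 0.08), O3-C8 is 2.67 Å long (0.05).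

Where on the path does the transition state lie? The transition state comes at 42% of the stretch of the path in which the bonds change. Judged by how far the bond changes have come, the transition state is early. For the climb to it the calculation finds a barrier of 13.0 kcal/mol in electronic energy above the complex of the two partners at B3LYP-D3(BJ)/def2-SVP in the gas phase. Beside it stands a barrier of 20.9 kcal/mol in electronic energy above the complex of the two partners at ωB97M-V/def2-TZVP//B3LYP-D3(BJ)/def2-SVP in the gas phase.

Do C6-C5 and O3-C8 change together, or one after the other? Along the path O3-C8 lags behind C6-C5. Bond by bond, C6-C5 is half changed at 42% of the stretch of the path in which the bonds change, and O3-C8 is half changed at 67% of that stretch. The path has a single stage.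

Now return to C6-C5 and O3-C8 and read them again. 97% into the stretch of the path in which the bonds change, the electronic energy at B3LYP-D3(BJ)/def2-SVP in the gas phase stands at 19.0 kcal/mol below the complex of the two partners; C6-C5 is 1.55 Å long (bond order 0.98), O3-C8 is 1.63 Å long (0.85). At 97% of that stretch the path is not yet at its end: the energy there lies 13.8 kcal/mol above the minimum at the product end of the path. Over the whole step the calculation arrives at a reaction energy in electronic energy between the minima at the two ends of the path at B3LYP-D3(BJ)/def2-SVP in the gas phase that comes to -32.8 kcal/mol. A basis as small as def2-SVP describes oxidised sulfur poorly. On the same geometries the more reliable ωB97M-V/def2-TZVP gives this step a reaction energy of -28.0 kcal/mol.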